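Start with the groups as drawn in `C[C:1]1([OH:2])C[CH2:5]1.[NH:9]=[CH2:7]>>C[C:1](C[CH2:5][CH2:7][NH2:9])=[O:2]`: C1 carries a methyl group and a hydroxyl group, O2 with H2 on it. C1 and C5 are neighbours in a ring of three carbons, closed by one unlabelled methylene group, and C5 is itself a methylene carbon with two hydrogens. The left-hand molecule is methylcyclopropanol, with the methyl and hydroxyl groups on the same ring carbon. The partner is methanimine: C7 is a methylene end, double-bonded to N9, and N9 carries one hydrogen. Its class: steps of two public data sets, computed anew, in which bonds between the same elements form, break and change their order in the same pattern.

Now the changes, read from the two sides of the arrow. Two bonds form and two break in this one step, and two more change their order. C5-C1 breaks, and the ring of three carbons is gone. C7-C5 forms, a new carbon-carbon bond that joins the two molecules. O2-H2 breaks, and N9-H2 forms, with the same hydrogen now on nitrogen. C1-O2 rises to a double bond. C7-N9 drops to a single bond. At the saddle point the reacting atoms form a ring of six atoms; going round it, these are C1, O2, H2, N9, C7 and C5. The methyl group on C1 and the unlabelled methylene group take no part in any of these bond changes. The product is an unbranched chain of five carbons, with a ketone at C1 and a primary amine at the far end, where N9 bears two hydrogens.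

Both barriers are electronic energies in the gas phase, counted from the separated molecules, on geometries from B3LYP-D3(BJ)/def2-SVP. The barrier of this step: 32.6 kcal/mol at M06-2X/def2-TZVP; 32.6 kcal/mol at ωB97M-V/def2-TZVP; the move, 0.0 kcal/mol. That move has a median of +0.6 kcal/mol in its class (130 steps computed alike) and runs from -0.6 kcal/mol to +1.4 kcal/mol in eight of ten: this step lies inside that span. A next step of this class computed alike: its barrier at M06-2X/def2-TZVP plus the class's median, give or take 1.2 kcal/mol, is what to expect at ωB97M-V/def2-TZVP: it held in eight of ten or more of these steps. For this step too the sum came within the allowance: 33.2 kcal/mol, 0.6 kcal/mol from its barrier at ωB97M-V/def2-TZVP; with nothing added the two barriers lie 0.0 kcal/mol apart; this step is itself among the 130 steps counted.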